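`CC[C:8]#[N+:5][O-:2].C1CC1[C:1]#[CH:7]>>CC[c:8]1[n:5][o:2][c:1](C2CC2)[cH:7]1`

`CC[C:8]#[N+:5][O-:2].FC(F)(F)[C:1]#[CH:7]>>CC[c:8]1[n:5][o:2][c:1](C(F)(F)F)[cH:7]1`

Read from left to right, both reactions drawn here are of one class: each is a 1,3-dipolar cycloaddition of a nitrile oxide to an alkyne.

One group differs between the two structures: the cyclopropyl member carries a cyclopropyl group on the alkyne carbon C1, and the trifluoromethyl member carries a trifluoromethyl group on that same carbon. The nitrile oxide is the same molecule in both: an ethyl group on C8, C8 triple-bonded to N5, and N5 bonded to O2, with the positive charge on N5 and the negative charge on O2. The other partner in each case is a terminal alkyne, with C1 triple-bonded to C7 and a hydrogen on C7. Two bonds form in both reactions: C8-C7 joins the carbon end of the nitrile oxide to the alkyne carbon with the hydrogen, and O2-C1 joins its oxygen end to the alkyne carbon with the changed group. No bond breaks and no atom leaves. C8-N5 and C7-C1 begin as triple bonds and end as bonds inside the new ring. The changed group therefore stands directly on an atom that gains a bond. Each product is an isoxazole, a ring of five atoms running C8, N5, O2, C1, C7, with the ethyl group on C8 and the hydrogen on C7.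

Every barrier below is an electronic energy at B3LYP-D3(BJ)/def2-SVP; the zero of both barriers is the separated molecules; two barriers that lie 1.0 kcal/mol or less apart count as too close to call; the geometries come from the gas phase for both media.

The cyclopropyl member comes to a barrier of 10.6 kcal/mol in the gas phase, the trifluoromethyl member to one of 8.5 kcal/mol; the gap is 2.1 kcal/mol, and the lower barrier is the trifluoromethyl member's.

In a conductor-like polarizable continuum model of toluene, the cyclopropyl member has a barrier of 11.6 kcal/mol and the trifluoromethyl member one of 8.9 kcal/mol, a gap of 2.7 kcal/mol with the trifluoromethyl member as the lower.

The cyclopropyl member's barrier moves by +1.0 kcal/mol from the gas phase to the conductor-like model of toluene, the trifluoromethyl member's by +0.4 kcal/mol; the gap, the trifluoromethyl member's barrier less the cyclopropyl member's, goes from -2.1 kcal/mol to -2.7 kcal/mol: a move of 0.6 kcal/mol.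

For the 342 pairs counted in this class, which 234 reactions make up, 1.1 kcal/mol is the median size of a barrier's move and 0.2 kcal/mol that of a gap's; eight of ten gaps move by 0.5 kcal/mol or less; of the 180 pairs whose gap is called in the gas phase, the order in the conductor-like model of toluene is the same in 162, the reverse in none and too close to call in 18; this pair is among those counted.

With a further pair of the class in view, take the gap in the gas phase as the estimate of the gap in the conductor-like model of toluene, usually to within 0.5 kcal/mol; a single barrier is another matter: its median move, 1.1 kcal/mol, is at least twice the gap's, 0.2 kcal/mol; the 0.5 kcal/mol comes from the spread of the gaps' moves and says nothing of the error of the continuum model.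

Here the gap moves by 0.6 kcal/mol, which is beyond the allowance of 0.5 kcal/mol; and the order stands: the lower barrier is the trifluoromethyl member's in the gas phase and in the conductor-like model of toluene.

How often such an estimate holds was counted on some computed cases of the class; for further cases it may hold less often.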